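Which bonds have to be made and broken between the labelled atoms of `COC(=O)[C:8]#[N+:3][N-:9]C.COC[C:7]#[N:2]>>COC[c:7]1[n:9](C)[n:3][c:8](C(=O)OC)[n:2]1`, and where does the barrier of this step stand among its like? As drawn, from left to right, this step is a 1,3-dipolar cycloaddition of a nitrile imine to a nitrile. The bonds to be made are C8-N2 and N9-C7, and no bond is broken outright. The nitrile imine `COC(=O)[C:8]#[N+:3][N-:9]C` has two reacting ends: C8, which carries the methyl ester group and is triply bonded to N3, and N9, which carries a methyl group and the formal negative charge. The formal positive charge stands on N3, the atom that links them. The nitrile `COC[C:7]#[N:2]` has the triple bond N2-C7, and C7 carries a methoxymethyl group. The product `COC[c:7]1[n:2][c:8](C(=O)OC)[n:3][n:9]1C` is a triazole with no formal charges: C7, N9, N3, C8 and N2 make up a new five-membered ring, in which C8-N3 and N2-C7, triple bonds in the reactants, are drawn as double bonds. C8 now bears the ester group between N3 and N2, C7 the methoxymethyl group between N2 and N9, and N9 its methyl group between N3 and C7. Counted from the separated molecules: electronic energies, gas phase, geometries from B3LYP-D3(BJ)/def2-SVP throughout. This step's barrier is 3.2 kcal/mol at B3LYP-D3(BJ)/def2-SVP and 7.9 kcal/mol at ωB97M-V/def2-TZVP: it moves by +4.7 kcal/mol. Of its class 39 steps are computed alike: for them that move has a median of +3.8 kcal/mol, and eight of ten lie between +2.6 kcal/mol and +4.9 kcal/mol: this step lies inside that span. The barrier at ωB97M-V/def2-TZVP of a next step computed alike is estimated by its barrier at B3LYP-D3(BJ)/def2-SVP with the class's median added, give or take 1.2 kcal/mol: the sum lay that near in eight of ten or more of the steps counted. On this step itself the barrier at B3LYP-D3(BJ)/def2-SVP lies 4.7 kcal/mol from the one at ωB97M-V/def2-TZVP; the median added brings it to 7.0 kcal/mol, 0.9 kcal/mol away: within the allowance. This step belongs to the 39 steps counted.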